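A: In the drawn reaction, `C(#N)c1ccc(-c2nn(cc2)C[C@H](C)Nc2ccccc2)c[c:3]1[Cl:5].C[S-:1]>>c1c(cccc1)N[C@@H](C)Cn1ccc(n1)-c1ccc([c:3]([S:1]C)c1)C#N.[Cl-:5]`, C3 carries Cl5, and the ring carbon next to C3 carries the cyano group. The sulfur S1 of the methanethiolate bears the negative charge.

B: Which bonds change?

A: C3-S1 forms and C3-Cl5 breaks. What happens here is an attack of an anionic nucleophile on an aromatic carbon that bears a halogen.

B: What did the blind forecaster reason from the structures?

A: The forecaster reasoned that the cyano group would take up the negative charge in the ring. The forecaster judged the ring only moderately activated by that single group. The forecaster thought the thiolate would be a soft and fairly stabilised anion. The anion should lose its concentrated charge at the transition state, and the bound partners should keep their ion-dipole stabilisation. The forecaster reasoned from these points to a figure for the barrier.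

B: And for the geometry?

A: The forecaster reasoned that chloride would be better stabilised than a delocalised ring adduct. The forecaster pictured a transition state with S1 and Cl5 both partly bound to C3. That transition state should be central to slightly late in bond formation, with C3-Cl5 stretched.

B: What does the calculated saddle point look like?

A: Charges and Wiberg bond orders come from GFN2-xTB. The saddle point shows C3-S1 at 2.47 Å and C3-Cl5 at 1.77 Å in the transition structure.

B: How do those two distances compare with the forecast?

A: The guess of 2.20 Å for C3-S1 was 0.27 Å too short. For the breaking bond, the guess of 2.10 Å for C3-Cl5 ended up 0.33 Å too long.

B: And on either side of the saddle point?

A: The reactant side has C3-Cl5 measuring 1.73 Å at the reactant end of the path, and the product side has C3-S1 of length 1.76 Å at the end of the path.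

B: What do the bond orders add?

A: The transition state carries a bond order of 0.33 for C3-S1 in the transition state and a bond order of 0.93 for C3-Cl5.

B: Which partner gives electrons?

A: The methanethiolate has given up charge at the transition state, and the substrate has taken up charge at the transition state.

B: How high is the barrier?

A: OrbMol v2 (a neural network potential) provided both energies and geometries. The scale is gas-phase electronic energy, from the complex of the two partners, if nothing else is said. The computation yields a barrier of 13.6 kcal/mol. The blind guess of 19.0 kcal/mol for the barrier ended up 5.4 kcal/mol too high. The path started from one starting conformer.

B: And where does the step finish?

A: The step comes out with a reaction energy of -37.3 kcal/mol, between the minima at either end, where the products stay together as one complex. The potential was built to copy ωB97M-V in def2-TZVPD. To match DFT on like steps, the energy of the saddle point was lowered by three tenths of a kcal/mol.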